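`C[B:1](C)[CH2:7][C:8](c1ccc([N+](=O)[O-])cc1)=[O:3]`

The bond to be made is B1-O3 and the bond to be broken is B1-C7, in the reaction `C[B:1](C)[CH2:7][C:8](c1ccc([N+](=O)[O-])cc1)=[O:3]>>C[B:1](C)[O:3][C:8](c1ccc([N+](=O)[O-])cc1)=[CH2:7]`. As drawn, from left to right, this step is a 1,3-shift of boron from carbon to oxygen in an alpha-boryl ketone. The reactant is a ketone. Its carbonyl carbon C8 is double-bonded to O3 and singly bonded to two carbons: the methylene carbon C7 and a carbon of a benzene ring. That ring carries a nitro group para to C8. C7 bears two hydrogens and is joined to boron. B1 has three substituents, namely C7 and two methyl groups. The four reacting atoms form an open chain in the order B1, C7, C8, O3, with boron at one end and oxygen at the other. Four bonds change along this chain. B1-C7 breaks, B1-O3 forms, C8-O3 drops to a single bond, and C7-C8 rises to a double bond. In the product, B1 bears O3 in place of C7 and keeps its two methyl groups, O3 bridges B1 and C8, and C7 is a methylene end doubly bonded to C8. The two methyl groups, the two hydrogens on C7, the benzene ring and the nitro group appear unchanged on both sides of the arrow. Reactant and product are neutral isomers. The positive formal charge on nitrogen and the negative formal charge on one oxygen of the nitro group are the only formal charges in either structure. On geometries from B3LYP-D3(BJ)/def2-SVP throughout: electronic energies in the gas phase, with barriers from the reactant at its lowest located minimum. The barrier of this step: 10.2 kcal/mol at B3LYP-D3(BJ)/def2-SVP; 11.8 kcal/mol at B3LYP-D3(BJ)/def2-TZVP; the move, +1.6 kcal/mol. Eight of ten of the 41 steps of its class computed alike show a move between +0.7 kcal/mol and +1.7 kcal/mol, with a median of +1.4 kcal/mol: this step lies inside that span. A next step of this class computed alike: its barrier at B3LYP-D3(BJ)/def2-SVP plus the class's median, give or take 0.7 kcal/mol, is what to expect at B3LYP-D3(BJ)/def2-TZVP: it held in eight of ten or more of these steps. For this step too the sum came within the allowance: 11.6 kcal/mol, 0.2 kcal/mol from its barrier at B3LYP-D3(BJ)/def2-TZVP; taken as it is, the barrier at B3LYP-D3(BJ)/def2-SVP misses that at B3LYP-D3(BJ)/def2-TZVP by 1.6 kcal/mol; this step is one of the 41 steps counted.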